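The ring ketone with its fused dioxole ring, the quaternary carbon in that ring, and the diol chain on that carbon all pass through this step untouched. The step runs as follows: `[RhH:1]<-1(<-[C-]#[O+])(<-[CH:3](=[CH2:4]1)C[C@]1(C(C=C2C(=C1)OCO2)=O)C[C@@H](C(O)(C)C)O)(<-[C-:2]#[O+])<-[P](C)(C)C>>[Rh:1](<-[C-]#[O+])([C@@H:3](C[C@@]1(C[C@H](O)C(C)(C)O)C(C=C2OCOC2=C1)=O)[CH3:4])(<-[P](C)(C)C)<-[C-:2]#[O+]`

Arrows in the drawing mark ligand atoms that lend electrons to the metal, and neighbouring carbons with arrows are held side-on as one unit. At the start Rh1 carries trimethylphosphine and two carbon monoxide ligands. H1 and the terminal alkene C3-C4 fill the remaining sites, with C3 carrying a methylene link to the quaternary ring carbon and C4 standing bare at the chain end. In kind, the step is an insertion of an alkene into a rhodium-hydrogen bond that gives the branched alkyl. By the drawing, C4-H1 forms, and Rh1-H1 and Rh1-C4 break. The alkene starts turned across the bond from Rh1 to H1 and must line up on the way. The source of energies and coordinates is OrbMol v2, a neural network potential.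

The forecaster, given the drawing, the type of step and a note on the start but no number, took the start for a rhodium hydride shaped roughly like a trigonal bipyramid, with the alkene in its equatorial plane. It reasoned that the misaligned alkene had to turn about its bond to the metal, a motion that cost part of the barrier and gave up some of the density the metal returned to the alkene at the transition state. It judged that the carbon monoxide ligands drained the metal, while the trimethylphosphine pushed density back and made the hydride readier to migrate. With H1 going to the unsubstituted terminal carbon, C3 stayed on rhodium as a secondary alkyl carbon, and the bulky side chain looked likely to raise the barrier through crowding near the metal, beyond that of a simple terminal alkene. For the energy of the step it weighed the new carbon-hydrogen bond against the lost alkene donation, the lost coordination site and the strain of the branched alkyl, and it settled on a mildly downhill step unless a side-chain oxygen or an agostic contact helped. With so little driving force, it placed the saddle point near the midpoint yet still hydride-like, with Rh1-H1 stretched only a little, C4-H1 still long, and H1 shared between rhodium and C4.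

Rh1-H1 goes from 1.57 Å in the starting form to 1.63 Å at the top of the barrier. The guess of 1.63 Å for Rh1-H1 at the saddle point met the computed value. At the top of the barrier C4-H1 is 1.60 Å, in the final form 1.09 Å. The guess of 1.73 Å for C4-H1 in the transition state proved 0.13 Å too long. Rh1-C4 is 2.26 Å at the top of the barrier, and at the top of the barrier Rh1-C3 comes to 2.16 Å. The angle C3-Rh1-H1 is 79° at the top of the barrier, and the angle Rh1-H1-C4 measures 89° at the top of the barrier. In the drawn end, Rh1 holds C3 alone and C4 has become a methyl group. OrbMol v2 aims to copy ωB97M-V/def2-TZVPD, and a small network taught at that level on like steps corrected the electronic energies. In the starting form C3-C4 is 1.39 Å, at the top of the barrier 1.42 Å, in the final form 1.53 Å. Gas-phase electronic energy is meant, measured from the starting minimum. The step requires a climb of 15.9 kcal/mol to the saddle point. The barrier belongs to a single initial conformer. The guess for the barrier, 13.0 kcal/mol, ended up 2.9 kcal/mol too low. The end lies 3.3 kcal/mol below the start; the guess for end minus start, -3.5 kcal/mol, proved 0.2 kcal/mol too low. Zero-point energy is left out of the electronic energies, and a hydrogen moves in this step. Forms with the ligands rearranged were not computed. Just this one step of the cycle was calculated.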